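`CC(=O)[CH:7]=[N+:8]=[N-:1].CCOC(=O)C[C:2]#[CH:9]`

The ring of atoms in which the bonds change has five members, C7, N8, N1, C9 and C2, and the reaction that closes it is drawn as `CC(=O)[CH:7]=[N+:8]=[N-:1].CCOC(=O)C[C:2]#[CH:9]>>CCOC(=O)C[C:2]1=[CH:9][N:1]=[N:8][C@H:7]1C(C)=O`. One molecule is a diazo compound. Its C7 carries one hydrogen and an acetyl group and is doubly bonded to the central nitrogen N8, which has a positive formal charge; N8 is doubly bonded to the terminal nitrogen N1, which has a negative formal charge. The other molecule is a terminal alkyne: C9 carries one hydrogen, and C2 carries a methylene group that links it to an ethyl ester group. C7-C2 forms, joining the carbon end of the diazo unit to the substituted alkyne carbon, and N1-C9 forms, joining the terminal nitrogen to the alkyne carbon that bears hydrogen. C7-N8 drops to a single bond, and C2-C9 drops to a double bond. The product has a new five-membered ring that holds both nitrogens; in it, C7 has four single bonds and is a stereocentre, and N8 and N1 carry no formal charge.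

This reaction's class has a card (a summary in numbers, counted over reactions of one class), which rests on 44 reactions of our own computing; each is, as drawn, a 1,3-dipolar cycloaddition of a diazo compound to an alkyne; they all pair a diazo compound with a terminal alkyne; the card takes, of each reaction, the path that bonds the substituted carbon of the alkyne to the carbon end of the dipole. Energies are electronic energies at ωB97M-V/def2-TZVP//B3LYP-D3(BJ)/def2-SVP in the gas phase; a barrier counts from the separated molecules. The card's barriers: median 15.3 kcal/mol; eight in ten from 12.3 kcal/mol to 18.8 kcal/mol. Tried on its own members, each left out in turn, the median of the others misses the calculated barrier by 2.6 kcal/mol on the mean; 55% of these estimates lie within two kcal/mol. For this reaction, left out of the count, the card says 15.0 kcal/mol. This reaction's own calculation finds a barrier of 16.0 kcal/mol. This barrier lies inside the span in which eight of ten of the card's barriers lie. The estimate stands 1.0 kcal/mol too low, which is smaller than the 2.6 kcal/mol that the card errs by on the mean. At the saddle point, C7-C2 spans 2.24 Å to 2.34 Å over the card's middle eight tenths, is estimated at 2.27 Å and calculated at 2.25 Å; N1-C9 spans 2.12 Å to 2.33 Å over the card's middle eight tenths, is estimated at 2.30 Å and calculated at 2.20 Å.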